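In `CC(C)[c:6]1nc[cH:3][n:2][n:5]1.c1coc([C:1]#[CH:9])c1>>CC(C)[c:6]1nc[cH:3][c:1](-c2ccco2)[cH:9]1.[N:2]#[N:5]`, the bonds that have to be made are C6-C9 and C3-C1, and the bonds that have to be broken are C6-N5 and N2-C3. As drawn, from left to right, this step is a Diels-Alder reaction of a triazine or pyridazine with an alkyne in which dinitrogen leaves in the same kinetic step. From the saddle point the path followed at this level leads down to the aromatic ring and dinitrogen and passes the bicyclic adduct's geometry without stopping at a minimum. The left-hand molecule, `CC(C)[c:6]1nc[cH:3][n:2][n:5]1`, is a triazine: a six-membered ring of three nitrogen and three carbon atoms. From C6 the ring runs through an unlabelled nitrogen, an unlabelled carbon, C3, N2 and N5, and N5 is bonded back to C6. C6 carries an isopropyl group, C3 a hydrogen atom, and N2 and N5 no substituent. The partner, `[CH:9]#[C:1]c1ccco1`, is a terminal alkyne with C1 and C9 joined by the triple bond. C9 is the terminal carbon and carries hydrogen; C1 carries a furan ring, attached through the furan carbon next to the ring oxygen. The product `CC(C)[c:6]1[cH:9][c:1](-c2ccco2)[cH:3]cn1` has a new six-membered pyridine ring, with C1 bonded to C3 and C9 bonded to C6 in the positions that N2 and N5 held. The second product, `[N:2]#[N:5]`, is dinitrogen, made up of N2 and N5, now joined by a triple bond. On geometries from B3LYP-D3(BJ)/def2-SVP throughout: electronic energies in the gas phase, with barriers from the separated molecules. The barrier of this step: 19.1 kcal/mol at B3LYP-D3(BJ)/def2-SVP; 22.9 kcal/mol at B3LYP-D3(BJ)/def2-TZVP; the move, +3.8 kcal/mol. The moves of 296 steps computed alike in its class have the median +3.5 kcal/mol; the middle eight tenths reach from +2.7 kcal/mol to +5.0 kcal/mol: this step lies inside that span. Take the barrier at B3LYP-D3(BJ)/def2-SVP of a next step computed alike and add the median of its class; the barrier at B3LYP-D3(BJ)/def2-TZVP should lie within 1.5 kcal/mol of that: eight of ten or more of the steps counted came within the allowance. By themselves this step's two barriers differ by 3.8 kcal/mol; the median puts the sum at 22.6 kcal/mol, a distance of 0.3 kcal/mol: within the allowance. This step is not among the 296 steps counted.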